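The diene `C/[CH:2]=[CH:9]/[CH:7]=[CH2:4]` carries a methyl group on its terminal carbon C2, and its other terminus, C4, is a bare methylene end. The aldehyde `COC(=O)C[CH:1]=[O:6]` has the carbonyl carbon C1, which bears a methylene group leading on to the methyl ester, and O6 is the carbonyl oxygen.

In how many ways can the two molecules join? The carbonyl group can add across the diene termini in two orientations. In the ortho pairing C2-C1 forms and C4-O6 forms: `C/[CH:2]=[CH:9]/[CH:7]=[CH2:4].COC(=O)C[CH:1]=[O:6]>>COC(=O)C[C@H:1]1[C@H:2](C)[CH:9]=[CH:7][CH2:4][O:6]1`. In the meta pairing C4-C1 forms and C2-O6 forms: `C/[CH:2]=[CH:9]/[CH:7]=[CH2:4].COC(=O)C[CH:1]=[O:6]>>COC(=O)C[C@H:1]1[CH2:4][CH:7]=[CH:9][C@H:2](C)[O:6]1`. The ortho products have C1 and C2 bonded to each other, and the meta products have both of them bonded to O6. Each product is a six-membered ring holding O6. Each pairing comes as an exo and an endo path, four paths in all, and the two paths of a pair make the same bonds and differ in the relative configuration at C1 and C2.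

Which other bonds change? On every path C9-C7 rises to a double bond, C2-C9 and C7-C4 drop to single bonds, and C1-O6 drops to a single bond. At the transition state the reacting atoms form a ring of six atoms on all four paths.

What should the structures lead one to expect for the four barriers? The forecaster reasoned that the methyl group would push electron density toward C4. It reasoned that C2 would also be the more encumbered end. The forecaster argued that C1 should therefore bond to C4 and that the small oxygen O6 should take C2. The ortho paths would force the carbonyl carbon and its side chain onto the methyl-bearing terminus, and they would also pair C1 with the less nucleophilic terminus. The forecaster expected that both ortho barriers would sit clearly above both meta barriers. Within the meta pair the forecaster expected that endo would lie slightly below exo, with the ester carbonyl interacting weakly with the developing pi system. Within the ortho pair the forecaster reasoned that exo would be the less taxing arrangement, since endo would bring the side chain and the methyl group into contact.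

Energies are given in electronic energy at ωB97M-V/def2-TZVP//B3LYP-D3(BJ)/def2-SVP in the gas phase and a barrier is counted from the separated molecules, unless something else is named. As to the sequence of the four barriers, the blind forecast that the barriers would rise in the order the endo meta path, the exo meta path, the exo ortho path and the endo ortho path holds as far as the calculation tells them apart: in rising order of the barrier in electronic energy above the separated molecules at ωB97M-V/def2-TZVP//B3LYP-D3(BJ)/def2-SVP in the gas phase: the endo meta path, 19.9 kcal/mol, and the exo meta path, 20.6 kcal/mol, about the same; the exo ortho path, 25.4 kcal/mol, and the endo ortho path, 25.5 kcal/mol, about the same.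

Next come the forming bonds at each transition state, and here bond orders are Wiberg bond orders in the IAO basis, at B3LYP-D3(BJ)/def2-SVP. Take the ortho pair. C2-C1 has covered 46% of the way to its product bond order at the transition state of the exo ortho path, and C4-O6 has covered 38% of the way to its product bond order. On the endo side of the pair, C2-C1 has covered 47% of the way to its product bond order at the transition state of the endo ortho path, and C4-O6 has covered 38% of the way to its product bond order.

In the meta pair the roles of the termini swap. C4-C1 has covered 49% of the way to its product bond order at the transition state of the exo meta path, and C2-O6 has covered 32% of the way to its product bond order. On the endo side, C4-C1 has covered 51% of the way to its product bond order at the transition state of the endo meta path, and C2-O6 has covered 33% of the way to its product bond order. At the transition state of the endo meta path, C2-O6 is less advanced than C4-C1.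

Where do the transition states stand along their paths? The transition state is central in all four paths. And how synchronous are they? In rising order of the synchronicity at the transition state: the endo meta path, 0.79, and the exo meta path, 0.79, about the same; the endo ortho path, 0.89, and the exo ortho path, 0.91, about the same.

What separates the barriers? The four of them cover a range of 5.6 kcal/mol between the lowest and the highest value of the barrier in electronic energy above the separated molecules at ωB97M-V/def2-TZVP//B3LYP-D3(BJ)/def2-SVP in the gas phase in the series. Now set the endo meta path beside each of the others. The barrier in electronic energy above the separated molecules at ωB97M-V/def2-TZVP//B3LYP-D3(BJ)/def2-SVP in the gas phase of the endo meta path lies 5.5 kcal/mol below that of the exo ortho path. Turning to the endo ortho path, the barrier in electronic energy above the separated molecules at ωB97M-V/def2-TZVP//B3LYP-D3(BJ)/def2-SVP in the gas phase of the endo meta path lies 5.6 kcal/mol below that of the endo ortho path. Within the meta pair, the barrier in electronic energy above the separated molecules at ωB97M-V/def2-TZVP//B3LYP-D3(BJ)/def2-SVP in the gas phase of the endo meta path and that of the exo meta path lie 0.7 kcal/mol apart, which counts as about the same. The endo meta path and the exo meta path lie too close to name a winner.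

Now the four products. The exo ortho path leads to `COC(=O)C[C@@H]1OCC=C[C@H]1C`, with a reaction energy on the exo ortho path of -27.1 kcal/mol in electronic energy between the separate, relaxed molecules of the two sides at ωB97M-V/def2-TZVP//B3LYP-D3(BJ)/def2-SVP in the gas phase. The endo ortho path leads to `COC(=O)C[C@@H]1OCC=C[C@@H]1C`, with a reaction energy on the endo ortho path of -27.6 kcal/mol in electronic energy between the separate, relaxed molecules of the two sides at ωB97M-V/def2-TZVP//B3LYP-D3(BJ)/def2-SVP in the gas phase. The exo meta path gives `COC(=O)C[C@H]1CC=C[C@H](C)O1`, with a reaction energy on the exo meta path of -29.6 kcal/mol in electronic energy between the separate, relaxed molecules of the two sides at ωB97M-V/def2-TZVP//B3LYP-D3(BJ)/def2-SVP in the gas phase. The endo meta path gives `COC(=O)C[C@H]1CC=C[C@@H](C)O1`, with a reaction energy on the endo meta path of -30.6 kcal/mol in electronic energy between the separate, relaxed molecules of the two sides at ωB97M-V/def2-TZVP//B3LYP-D3(BJ)/def2-SVP in the gas phase.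

Does the reaction energy go along with the barrier here?

Among the four paths, in every pair that differs in both, the lower barrier in electronic energy above the separated molecules at ωB97M-V/def2-TZVP//B3LYP-D3(BJ)/def2-SVP in the gas phase goes with the lower reaction energy between the separate, relaxed molecules of the two sides.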